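Student: How much does the barrier of this step differ between two kinds of calculation on one set of geometries, and what do I allow for on a next step of the same sort?

Tutor: Take the drawing, and read off the groups that sit on and next to the reacting atoms: `C[NH:6][CH:8](O)[N:4]1C[C:7]1(C)O>>C[NH:6][C:7](C)(O)C/[N:4]=[CH:8]\O`. This step is classed by the bonds that change in it: a carbon-nitrogen bond forms, two carbon-nitrogen bonds break and a carbon-nitrogen single bond becomes a double bond; the other members are steps that start from one molecule, taken from a public data set and computed anew, that share this pattern. Membership goes by the changing bonds and by which of them share an atom, not by what else the molecule bears; the largest member has 10 non-hydrogen atoms.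

The reactant holds a three-membered ring made of N4, a methylene carbon and C7. C7 bears a methyl group and a hydroxyl group, and it carries no hydrogen. Outside the ring, N4 is joined to C8, which bears one hydrogen and a hydroxyl group. C8 is also joined to N6, so it stands between the two nitrogens. N6 bears a methyl group and one hydrogen. Now the changes: C7-N4 breaks, and the ring opens. C8-N6 breaks as well, C7-N6 forms, and C8-N4 rises to a double bond. At the saddle point the reacting atoms form a ring of four atoms. What is new in the product is an open chain that ends in the double bond between N4 and C8, with N6 now on C7.

Counted from the minimum at the reactant end of the path: electronic energies, gas phase, geometries from B3LYP-D3(BJ)/def2-SVP throughout. Between M06-2X/def2-TZVP and ωB97M-V/def2-TZVP this step's barrier moves by -3.1 kcal/mol: from 49.0 kcal/mol to 45.9 kcal/mol. Among the 162 steps of its class computed alike the median move is -1.2 kcal/mol; between -1.9 kcal/mol and -0.5 kcal/mol lie eight of ten: this step lies under the lower end of that span. The barrier at M06-2X/def2-TZVP with the class's median added came within 0.7 kcal/mol of the barrier at ωB97M-V/def2-TZVP in eight of ten or more of these steps: allow for as much on a next step of the class. This step's own barriers, 49.0 kcal/mol at M06-2X/def2-TZVP and 45.9 kcal/mol at ωB97M-V/def2-TZVP, differ by 3.1 kcal/mol; the class's median added gives a sum of 47.8 kcal/mol, 1.9 kcal/mol away: outside the allowance. This step belongs to the 162 steps counted.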